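How high is the barrier of this step, and which of its numbers should I quote?

Let us start with the drawing: `C[C:5](=O)[O:6]/[C:8](C)=[N:1]/CC#N>>C[C:5](=O)[N:1](CC#N)[C:8](C)=[O:6]`. On the left, N1 carries a cyanomethyl group and is double-bonded to C8. C8 also bears a methyl group and O6, and O6 carries the acetyl group, whose carbonyl carbon is C5. On the right, N1 is bonded to C5, to C8 and to the cyanomethyl group, and O6 is the carbonyl oxygen on C8. So N1-C5 forms, O6-C5 breaks, C8-O6 rises to a double bond and C8-N1 drops to a single bond.

The step drawn here, read from left to right, is a Mumm rearrangement.

The forecaster reasoned that the cyanomethyl group would make N1 a weaker nucleophile. It reasoned that a tight cyclic transition state would force N1 onto C5 at a poor angle. The forecaster thought the gas phase would offer no solvent to stabilize polarization. Each of these points should push the barrier up. The forecaster expected the step to run downhill. It reasoned that the new carbon-oxygen double bond would be stronger than the carbon-nitrogen double bond lost. It thought the lone pair on N1 would gain delocalization into two carbonyl groups.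

What follows is electronic energy at ωB97M-V/def2-TZVP on geometries from B3LYP-D3(BJ)/def2-SVP in the gas phase wherever nothing else is named, with each barrier counted from the reactant at its lowest located minimum.

Begin with the bare climb, where the calculation has a 20.2 kcal/mol barrier in electronic energy above the reactant at its lowest located minimum at ωB97M-V/def2-TZVP//B3LYP-D3(BJ)/def2-SVP in the gas phase. The blind forecast of 30.0 kcal/mol for the barrier in electronic energy above the reactant at its lowest located minimum at ωB97M-V/def2-TZVP//B3LYP-D3(BJ)/def2-SVP in the gas phase lies 9.8 kcal/mol over the calculated value.

Zero-point energy is the vibrational energy that a molecule keeps even at absolute zero. That term brings us to a 19.5 kcal/mol barrier in electronic energy with zero-point energy above the reactant at its lowest located minimum at ωB97M-V/def2-TZVP//B3LYP-D3(BJ)/def2-SVP in the gas phase. The next rung is a 19.1 kcal/mol barrier in enthalpy above the reactant at its lowest located minimum at ωB97M-V/def2-TZVP//B3LYP-D3(BJ)/def2-SVP in the gas phase. Going from electronic energy to enthalpy at B3LYP-D3(BJ)/def2-SVP in the gas phase lowers the barrier, counted from the reactant at its lowest located minimum, by 1.1 kcal/mol.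

Free energy comes next, with a 20.5 kcal/mol barrier in free energy (harmonic, 1 atm) above the reactant at its lowest located minimum at ωB97M-V/def2-TZVP//B3LYP-D3(BJ)/def2-SVP in the gas phase. Going from electronic energy to free energy (harmonic, 1 atm) at B3LYP-D3(BJ)/def2-SVP in the gas phase moves the barrier, counted from the reactant at its lowest located minimum, by 0.3 kcal/mol, which counts as about the same. A change of standard state gives a 20.5 kcal/mol barrier in free energy (harmonic, 1 M) above the reactant at its lowest located minimum at ωB97M-V/def2-TZVP//B3LYP-D3(BJ)/def2-SVP in the gas phase. The low modes get their own treatment in a 20.1 kcal/mol barrier in free energy (low modes after Grimme, 1 atm) above the reactant at its lowest located minimum at ωB97M-V/def2-TZVP//B3LYP-D3(BJ)/def2-SVP in the gas phase. That treatment, in the other standard state, gives a 20.1 kcal/mol barrier in free energy (low modes after Grimme, 1 M) above the reactant at its lowest located minimum at ωB97M-V/def2-TZVP//B3LYP-D3(BJ)/def2-SVP in the gas phase.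

Where does the count start? The path has a minimum of its own at its reactant end, and from there the calculation has an 18.8 kcal/mol barrier in electronic energy above the minimum at the reactant end of the path at ωB97M-V/def2-TZVP//B3LYP-D3(BJ)/def2-SVP in the gas phase.

And where does the step lead? It ends with a -16.5 kcal/mol reaction energy in electronic energy between the minima at the two ends of the path at ωB97M-V/def2-TZVP//B3LYP-D3(BJ)/def2-SVP in the gas phase. The geometry method gives a -20.1 kcal/mol reaction energy in electronic energy between the minima at the two ends of the path at B3LYP-D3(BJ)/def2-SVP in the gas phase. The last entry is a -15.0 kcal/mol reaction energy in electronic energy between the separate, relaxed molecules of the two sides at ωB97M-V/def2-TZVP//B3LYP-D3(BJ)/def2-SVP in the gas phase. The blind forecast of -15.0 kcal/mol for the reaction energy in electronic energy between the separate, relaxed molecules of the two sides at ωB97M-V/def2-TZVP//B3LYP-D3(BJ)/def2-SVP in the gas phase is exactly the calculated value and counts as a hit.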